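Methoxy member: `c1ccc([N+:3](=[CH2:9])[O-:8])cc1.CO[CH:4]=[CH2:7]>>CO[C@H:4]1[CH2:9][N:3](c2ccccc2)[O:8][CH2:7]1`
Methyl member: `c1ccc([N+:3](=[CH2:9])[O-:8])cc1.C[CH:4]=[CH2:7]>>C[C@@H:4]1[CH2:9][N:3](c2ccccc2)[O:8][CH2:7]1`

The two reactions drawn here belong to one class: read from left to right, each is a 1,3-dipolar cycloaddition of a nitrone to an alkene.

Same in both: the nitrone partner and the bond changes. The nitrone has a phenyl ring on N3, which carries the formal positive charge and a double bond to the methylene carbon C9; O8 sits on N3 with the formal negative charge. Each alkene has a terminal methylene carbon, C7, double-bonded to C4, a carbon with one hydrogen. Two new bonds: C9-C4 forms and O8-C7 forms. C9-N3 drops to a single bond, and C4-C7 drops to a single bond. No bond is drawn as breaking outright, and the products carry no formal charges. The one group that differs sits directly on C4, an atom that takes on a new bond. In the methoxy member it is a methoxy group, bound through its oxygen, and the alkene is methyl vinyl ether. In the methyl member it is a methyl group, and the alkene is propene. Each product is a saturated five-membered ring of one nitrogen, one oxygen and three carbons. Reading round it: N3, O8, C7, C4, C9, back to N3. The phenyl ring stays on N3, and C4, drawn as a stereocentre, keeps its methoxy or methyl group.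

The level and the medium stay the same throughout: B3LYP-D3(BJ)/def2-SVP, in the gas phase; both kinds of energy are computed on one set of geometries, optimised at B3LYP-D3(BJ)/def2-SVP, with the harmonic frequencies from there; either member's barrier starts from the separated molecules; two barriers that lie 1.0 kcal/mol or less apart count as too close to call; 298.15 K and 1 atm, ideal gas, are the conditions of the free energies; the free energy, unlike the electronic energy, counts that two separate molecules give up free motion to reach one saddle point.

The methoxy member's barrier stands at 9.8 kcal/mol and the methyl member's at 5.4 kcal/mol in electronic energy: the methyl member has the lower barrier, by 4.4 kcal/mol.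

In free energy one finds a barrier of 23.7 kcal/mol for the methoxy member and of 19.6 kcal/mol for the methyl member: the methyl member has the lower barrier, by 4.1 kcal/mol.

The change from electronic energy to free energy moves the methoxy member's barrier by +13.9 kcal/mol and the methyl member's by +14.2 kcal/mol; the gap, the methyl member's barrier less the methoxy member's, goes from -4.4 kcal/mol to -4.1 kcal/mol: a move of 0.3 kcal/mol.

Taking the counted pairs of the class together, 211 pairs of 286 reactions, a single barrier moves by a median of 14.6 kcal/mol, the gap of a pair by a median of 0.5 kcal/mol, signs left aside; eight of ten gaps stay within 0.8 kcal/mol; among the 136 pairs with a called gap in electronic energy the order is the same in free energy for 116, the other way round for none and too close to call for 20; the count takes in this pair too.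

If a further pair of this class is in question, the gap in electronic energy stands for the gap in free energy, give or take 0.8 kcal/mol in eight cases of ten; the barriers themselves move at least twice as far: 14.6 kcal/mol in the median against 0.5 kcal/mol; the 0.8 kcal/mol comes from the spread of the gaps' moves and says nothing of the error of the harmonic treatment.

This pair's gap moves by 0.3 kcal/mol, within the allowance of 0.8 kcal/mol; the methyl member has the lower barrier in electronic energy and in free energy alike: the order holds.

How often such an estimate holds was counted on some computed cases of the class; for further cases it may hold less often.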